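Which bonds have to be made and broken in `N[C:2](=O)[N:5](O)[CH:4]=[CH2:1]>>N[C:2](=O)[CH2:1]/[CH:4]=[N:5]/O`? The bond C1-C2 has to form, and the bond C2-N5 has to break. What is called its class here: steps of two public data sets, computed anew, whose bonds form, break and change in order between the same elements and in the same pattern as this one's.

What is the reactant? It is a urea whose two nitrogen atoms are substituted differently. One nitrogen is a plain amino group on the carbonyl carbon C2. The other, N5, has three partners: C2, a hydroxyl oxygen and the vinyl carbon C4. The molecule therefore has a hydroxyl group and a vinyl group on the same nitrogen, and N5 carries no hydrogen.

What sits at the four reacting atoms? C1 is the terminal methylene of the vinyl group and bears two hydrogens. C4 is the inner carbon of that group; it bears one hydrogen and stands between C1 and N5. C2 bears the carbonyl oxygen and the amino group, and it keeps both in this step. N5 keeps its hydroxyl group.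

What happens to the chain of atoms between N5 and C1? The carbamoyl group, which is C2 with its oxygen and its amino group, passes from N5 to C1. The bond C1-C4 drops to a single bond, and the bond C4-N5 rises to a double bond. Every hydrogen stays on the atom that bore it in the reactant. Neither drawn molecule contains a ring. At the saddle point, the reacting atoms C1, C2, N5 and C4 form a ring of four atoms.

What is new in the product? It is an amide with an oxime at the end of its chain: C2 now bears the methylene C1, and N5 is the oxime nitrogen, with its hydroxyl group and a double bond to C4.

Barriers from the minimum at the reactant end of the path, in electronic energy, in the gas phase, on geometries optimised at B3LYP-D3(BJ)/def2-SVP. Between B3LYP/def2-SVP and B3LYP-D3(BJ)/def2-SVP this step's barrier moves by -0.1 kcal/mol: from 60.7 kcal/mol to 60.6 kcal/mol. Of its class 196 steps are computed alike: for them that move has a median of -0.1 kcal/mol, and eight of ten lie between -1.3 kcal/mol and +0.7 kcal/mol: this step lies inside that span. The class's median move, -0.1 kcal/mol, is small: what counts on a next step of this class computed alike is the allowance: the barrier at B3LYP/def2-SVP with the median added came within 1.2 kcal/mol of the barrier at B3LYP-D3(BJ)/def2-SVP in eight of ten or more of these steps. For this step the sum is 60.6 kcal/mol and the barrier at B3LYP-D3(BJ)/def2-SVP 60.6 kcal/mol: 0.0 kcal/mol apart, within the allowance; with nothing added the two barriers lie 0.1 kcal/mol apart; this step is one of the 196 steps counted.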